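Study notes on one pair: `C[N+:7]([CH-:2][C:6](C1CCCC1)=[CH2:5])=[CH2:4]>>C[N:7]1[CH:2]=[C:6](C2CCCC2)[CH2:5][CH2:4]1` and `CC(C)(C)O[C:6](=[CH2:5])[CH-:2][N+:7](C)=[CH2:4]>>CC(C)(C)O[C:6]1=[CH:2][N:7](C)[CH2:4][CH2:5]1`.

The pair shown is made of two reactions of a single class: from left to right as drawn, a 1,5-electrocyclisation of a C-vinyl azomethine ylide each time.

The single change between the two structures is the group on C6. In the cyclopentyl member, C6 carries a cyclopentyl ring through one of its ring carbons; in the tert-butoxy member, C6 carries a tert-butoxy group through its oxygen.

Left-hand side, both members: an open chain with two formal charges, plus on N7 and minus on C2. N7 is double-bonded to the methylene carbon C4, and C6 is double-bonded to the methylene carbon C5. Right-hand side, both members: a neutral five-membered ring containing the nitrogen. Going round, its ring atoms are N7, C2, C6, C5 and C4.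

Between the two sides, C4-C5 forms and closes the ring. C2-C6 rises to a double bond. N7-C4 drops to a single bond, and C6-C5 drops to a single bond. No bond breaks.

On both sides the group sits directly on C6, an atom whose bonds change: C2-C6 and C6-C5. C6 is also bonded to C5, one end of the new bond. On the right-hand side the group's carbon anchor, C6, is a ring atom of the new double bond.

Lower means further towards the negative; at 1.0 kcal/mol or less apart, two reaction energies are too close to call; the four reaction energies are electronic energies, computed at B3LYP-D3(BJ)/def2-SVP; structures are not part of the comparison: reactants and products are the gas-phase ones in both media; both reaction energies are defined alike: the difference between the reactant and the product, each at its lowest located minimum, with the left-hand side subtracted.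

In the gas phase the reaction energy of the cyclopentyl member is -40.3 kcal/mol and that of the tert-butoxy member -35.6 kcal/mol; the cyclopentyl member's reaction energy is the lower of the two, by 4.7 kcal/mol.

For the reaction energy in a conductor-like polarizable continuum model of acetonitrile the calculation returns -37.9 kcal/mol for the cyclopentyl member and -33.6 kcal/mol for the tert-butoxy member; the two differ by 4.3 kcal/mol, with the cyclopentyl member the lower.

The difference, the tert-butoxy member's reaction energy less the cyclopentyl member's, is what a formal exchange would cost or give: the tert-butoxy member's reaction forwards together with the cyclopentyl member's backwards.

Between the gas phase and the conductor-like model of acetonitrile the shifts in reaction energy are +2.4 kcal/mol for the cyclopentyl member, +2.0 kcal/mol for the tert-butoxy member; the difference reads +4.7 kcal/mol in the gas phase and +4.3 kcal/mol in the conductor-like model of acetonitrile and so changes by 0.4 kcal/mol.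

For this class the count runs over 122 pairs, which draw on 78 reactions: a pair's difference changes by a median of 0.7 kcal/mol, against 1.8 kcal/mol for a reaction energy alone, both as sizes; in eight pairs out of ten the change is 1.5 kcal/mol or less; a lower member is named in the gas phase in 107 pairs; in the conductor-like model of acetonitrile that member stays lower in 93, gives way in 1, and the call is too close in 13; this pair is part of that count.

Looking ahead to the next pair of this class, carry the difference in the gas phase over unchanged; eight times out of ten the difference in the conductor-like model of acetonitrile lies within 1.5 kcal/mol of that; in 93 of the 107 ranked pairs the lower member stays the same; for a single reaction energy the median shift is 1.8 kcal/mol, two times the difference's 0.7 kcal/mol or more; whether the continuum model is right in itself, these counts do not say.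

In this pair the difference changes by 0.4 kcal/mol, within the rule's 1.5 kcal/mol; in the gas phase as in the conductor-like model of acetonitrile, the lower reaction energy belongs to the cyclopentyl member.

How often such an estimate holds was counted on some computed cases of the class; for further cases it may hold less often.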